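In `C=[C:6]([OH:8])[N:9](N)[C:4](C)=O>>C[C:4](=O)[OH:8].C=[C:6]=[N:9]N`, the groups at the reacting atoms can be read off the left-hand side: C6 carries a hydroxyl group through O8 and a methylene end through its carbon-carbon double bond, C4 is the carbonyl carbon of an acetyl group, and N9, which joins the two, also bears an amino group. The steps classed with this one are steps that start from one molecule, taken from two public data sets and computed anew; they share one pattern of bonds with it: a carbon-oxygen bond forms, a carbon-nitrogen bond breaks, a carbon-oxygen bond breaks and a carbon-nitrogen single bond becomes a double bond. The sorting looks at the changing bonds and at which of them share an atom, at nothing beyond in the molecule; the members hold up to 10 non-hydrogen atoms. The single reactant is a hydrazide whose acylated nitrogen N9 also carries the enol carbon C6. No atom in the drawing bears a formal charge. O8 and C4 stand at the two ends of the chain O8, C6, N9, C4, and they are unbonded in the reactant. The new bond C4-O8 joins these two ends. C6-O8 breaks and N9-C4 breaks, and N9-C6 rises to a double bond in the same step. At the saddle point the reacting atoms O8, C6, N9 and C4 form a ring of four atoms. One molecule gives two fragments, split at N9-C4, with O8 on the side of C4. C4 now bears the hydroxyl group of O8 beside its carbonyl oxygen and methyl group, which makes that fragment acetic acid. C6 now bears no oxygen and stands between two double bonds, one to the methylene carbon and one to N9, in a cumulated chain that ends in the amino group on N9. Measured from the minimum at the reactant end of the path, the two barriers share one level, B3LYP-D3(BJ)/def2-SVP, which also gave geometries and harmonic frequencies; the gas counts as ideal, 1 atm, 298.15 K; in this class one molecule passes through the saddle point. To the electronic barrier are added the changes in zero-point energy and thermal enthalpy and the entropy term, which is minus the temperature times the change in entropy. This step has an electronic barrier of 71.1 kcal/mol; in free energy it stands at 69.0 kcal/mol: a correction of -2.1 kcal/mol. Four in five of 134 counted steps of the class show a correction from -4.4 kcal/mol to -1.5 kcal/mol, median -2.9 kcal/mol; this step's correction lies inside that range. Taking 2.9 kcal/mol off the electronic barrier of each of these steps gave the one in free energy to within 1.5 kcal/mol in at least four cases in five: the margin to keep. On this step the rule predicts 68.2 kcal/mol, the calculation finds 69.0 kcal/mol, 0.8 kcal/mol away, inside the margin.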